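The forecaster had the drawn structures and the list of changing bonds in front of it and no number from the calculation. The step as drawn is `CC(C)O[CH2:6][C:9](=[O:8])[N-:7][Br:2]>>CC(C)O[CH2:6][N:7]=[C:9]=[O:8].[Br-:2]`. As drawn, from left to right, this step is a Hofmann rearrangement of an N-haloamide anion to an isocyanate and a halide ion.

Start with what the drawing gives anyone. On the left C9 carries the carbonyl oxygen O8 and the nitrogen N7, and N7 carries the bromine Br2 and a formal negative charge. C6 is a methylene carbon with the ether oxygen on one side and C9 on the other. The isopropyl group sits on that ether oxygen, and no bond to it changes. On the right C6 stands on N7, C9 sits between N7 and O8, and bromide stands free. So three bonds are at stake: C6-N7 forms, C6-C9 breaks and N7-Br2 breaks. C9-N7 rises to a double bond as well.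

The forecaster pictured C6 bridging C9 and N7 with a single electron pair between them. The forecaster reasoned that C6 would carry partial positive character at the transition state. The oxygen on C6 should ease that deficiency by donating a lone pair. Bromide was expected to be a good leaving group, and the amide anion should be a good electron source. The forecaster thought that the surrounding continuum would stabilise the departing halide. The forecaster also reasoned that C6-C9 would have to be largely broken at the top of the climb, and it concluded that the barrier would be eased yet still not trivial. For the geometry, the forecaster pictured C6 roughly midway between C9 and N7. It expected C6-C9 to be clearly stretched and C6-N7 to be still long. Bromide should be partly but not fully gone at that point. With the bridging carbon about midway, the forecaster concluded that the transition state would be central.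

Now to the calculation. The path runs in one stage, and the saddle point on it carries a single imaginary frequency of 442i cm-1.

How high is the climb? What follows is electronic energy at ωB97M-V/def2-TZVP on geometries from B3LYP-D3(BJ)/ma-def2-SVP (with p functions on hydrogen) in a conductor-like polarizable continuum model of water wherever nothing else is named, with each barrier counted from the reactant at its lowest located minimum; the geometries were optimised in that medium too. The calculation gives a barrier in electronic energy above the reactant at its lowest located minimum at ωB97M-V/def2-TZVP//B3LYP-D3(BJ)/ma-def2-SVP (with p functions on hydrogen) in a conductor-like polarizable continuum model of water that comes to 17.6 kcal/mol. The blind forecast of 21.0 kcal/mol for the barrier in electronic energy above the reactant at its lowest located minimum at ωB97M-V/def2-TZVP//B3LYP-D3(BJ)/ma-def2-SVP (with p functions on hydrogen) in a conductor-like polarizable continuum model of water was 3.4 kcal/mol too high. Beside that barrier stands a reaction energy in electronic energy between the separate, relaxed molecules of the two sides at ωB97M-V/def2-TZVP//B3LYP-D3(BJ)/ma-def2-SVP (with p functions on hydrogen) in a conductor-like polarizable continuum model of water that comes to -40.3 kcal/mol.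

Turn next to the geometry, beginning with the bond that has to break at the carbonyl carbon. It runs from a C6-C9 distance of 1.55 Å at the reactant end of the path to a C6-C9 distance of 1.76 Å at the transition state. The forecast of 1.95 Å for C6-C9 was 0.19 Å too long.

The bond being made spans a C6-N7 distance of 1.45 Å at the product end of the path and a C6-N7 distance of 2.20 Å at the transition state. The forecast of 2.05 Å for C6-N7 was 0.15 Å too short, which counts as a hit.

The bond to bromine runs from an N7-Br2 distance of 1.96 Å at the reactant end of the path to an N7-Br2 distance of 2.52 Å at the transition state. The motion across the saddle point divides among these same three bonds: C6-C9 makes up 47% of the stretching of the three forming and breaking bonds in the imaginary mode, N7-Br2 makes up 42% of the stretching of the three forming and breaking bonds in the imaginary mode, and C6-N7 makes up 11% of the stretching of the three forming and breaking bonds in the imaginary mode.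

The electrons come next, and with them the look of the saddle point. By bond order is meant the Wiberg bond order in the IAO basis, by charge the IAO charge, at B3LYP-D3(BJ)/ma-def2-SVP (with p functions on hydrogen). The bromine atom carries a charge of -0.10 e on Br2 at the reactant end of the path, then a charge of -0.68 e on Br2 at the transition state. The nitrogen carries a charge of -0.58 e on N7 at the reactant end of the path, then a charge of -0.39 e on N7 at the transition state. The new bond stands as C6-N7 with a bond order of 0.19. The bond order of N7-Br2 at the transition state, 0.34, is smaller than that of C6-C9, 0.56. Around the carbonyl carbon the optimised structure has C9-N7 with a bond order of 1.78 at the transition state and C9-O8 with a bond order of 1.57.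

As for the sequence of events on the migrating carbon, along the path C6-C9 changes before C6-N7, and along the path C6-N7 lags behind N7-Br2. Measured by bond order, the three bonds stand like this: C6-N7 has covered 18% of the way to its product bond order at the transition state; C6-C9 has covered 39% of the way to its product bond order; N7-Br2 has covered 63% of the way to its product bond order. On average the three forming and breaking bonds stand at 40% of their change in bond order, with a synchronicity of 0.71 at the transition state. The blind forecast that the transition state would be central does not hold: this is an early transition state.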